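Start with the groups at the reacting atoms, which you can read straight off the drawing: `CC[C:7]([CH:6]=[CH2:5])=[CH2:8].N#C/[CH:1]=[CH:3]/C#N>>CC[C:7]1=[CH:6][CH2:5][C@@H:1](C#N)[C@H:3](C#N)[CH2:8]1`. The step drawn here, read from left to right, is a Diels-Alder reaction.

What does the four-carbon partner carry? In `CC[C:7]([CH:6]=[CH2:5])=[CH2:8]` the chain runs C5, C6, C7, C8, with the double bonds C5-C6 and C7-C8 joined by the single bond C6-C7. An ethyl group sits on C7, an inner carbon of the diene, right next to the end carbon C8. C6, the other inner carbon, carries one hydrogen, and C5 and C8 are plain methylene ends with no substituent. And the other partner? In `N#C/[CH:1]=[CH:3]/C#N` the double bond C1-C3 carries one cyano group and one hydrogen on each carbon, and the two cyano groups are drawn trans to each other.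

Which bonds change? Two bonds form: C5-C1 is a new bond, and C8-C3 is a new bond. These join the two ends of the diene to the two carbons of the partner, and at the transition state the reacting atoms form a ring of six atoms. In the same step, C1-C3 drops to a single bond, C5-C6 drops to a single bond, C7-C8 drops to a single bond, and C6-C7 rises to a double bond.

What is new in the product? `CC[C:7]1=[CH:6][CH2:5][C@@H:1](C#N)[C@H:3](C#N)[CH2:8]1` holds a six-membered ring of carbon atoms, with the ethyl group on its double-bond carbon C7 and a cyano group on each of the neighbouring ring atoms C1 and C3, both drawn as stereocentres.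

Gas phase, electronic energies, barriers from the separated molecules; the geometries come from B3LYP-D3(BJ)/def2-SVP. 8.6 kcal/mol at B3LYP-D3(BJ)/def2-SVP, 14.9 kcal/mol at ωB97M-V/def2-TZVP: this step's barrier moves by +6.3 kcal/mol between the two. Among the 3,831 steps of its class computed alike the median move is +6.7 kcal/mol; between +4.2 kcal/mol and +8.0 kcal/mol lie eight of ten: this step lies inside that span. Add the class's median to a barrier at B3LYP-D3(BJ)/def2-SVP: in eight of ten or more of these steps the sum lay within 2.5 kcal/mol of the barrier at ωB97M-V/def2-TZVP; on a next step of the class allow for as much. Held against this step: the sum, 15.3 kcal/mol, lies 0.4 kcal/mol from the barrier at ωB97M-V/def2-TZVP, 14.9 kcal/mol: inside the allowance.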